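The question is how high the barrier of the step `Cc1ccc([C:6](/[CH:2]=[CH:1]\[O:7][C:8](C)=O)=[O:5])cc1>>Cc1ccc(/[C:6](=[CH:2]/[CH:1]=[O:7])[O:5][C:8](C)=O)cc1` is, and on what that number depends.

O7 is the ester oxygen of an acetyl group, and it links the acetyl carbon C8 to C1. C1 is double-bonded to C2, and C2 is bonded to C6. C6 is a ketone carbon with O5 as its carbonyl oxygen, and it carries the methylphenyl ring. In the drawn product C8 sits on O5, and C1 has become an aldehyde carbon. O5-C8 forms and O7-C8 breaks. C6-C2 rises to a double bond, C1-O7 rises to a double bond, O5-C6 drops to a single bond and C2-C1 drops to a single bond.

The step drawn here, read from left to right, is a 1,5-shift of an acyl group between the two oxygens of an enol ester of a 1,3-dicarbonyl compound.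

The forecaster reasoned that the cis double bond would place O7 and O5 on the same side. The forecaster pictured C8 bound to both oxygens on its way across. The forecaster judged O5 a weak nucleophile. The forecaster reasoned that electrons would have to be pushed from O5 through the chain to O7, so the barrier should owe its height to that push, but mistook the direction, which along the chain is from O7 to O5. For the energy of the whole step, the forecaster reasoned that an aldehyde would be less stabilised than an aryl ketone. Conjugation of the aldehyde with the enol double bond should recover part of that loss. The forecaster concluded that the product should lie above the reactant.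

What follows is electronic energy at ωB97M-V/def2-TZVP on geometries from B3LYP-D3(BJ)/def2-SVP in the gas phase wherever nothing else is named, with each barrier counted from the reactant at its lowest located minimum. For this saddle point the calculation arrives at a barrier in electronic energy above the reactant at its lowest located minimum at ωB97M-V/def2-TZVP//B3LYP-D3(BJ)/def2-SVP in the gas phase that comes to 15.9 kcal/mol. The blind forecast of 25.0 kcal/mol for the barrier in electronic energy above the reactant at its lowest located minimum at ωB97M-V/def2-TZVP//B3LYP-D3(BJ)/def2-SVP in the gas phase was 9.1 kcal/mol too high.

Now the starting point of the count. A second zero gives a barrier in electronic energy above the minimum at the reactant end of the path at ωB97M-V/def2-TZVP//B3LYP-D3(BJ)/def2-SVP in the gas phase that comes to 14.4 kcal/mol.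

Next comes the level of theory, on unchanged geometries. On the geometries optimised at B3LYP-D3(BJ)/def2-SVP, the saddle point's and those of the minima on both sides, the barrier in electronic energy above the reactant at its lowest located minimum in the gas phase comes to 13.0 kcal/mol at B3LYP-D3(BJ)/def2-SVP, 17.5 kcal/mol at M06-2X/6-31G(d), 17.9 kcal/mol at M06-2X/def2-TZVP, 16.4 kcal/mol at ωB97X-D/def2-SVP and 15.9 kcal/mol at ωB97M-V/def2-TZVP. In the first comparison, in electronic energy in the gas phase, the change from B3LYP-D3(BJ)/def2-SVP to M06-2X/6-31G(d)//B3LYP-D3(BJ)/def2-SVP raises the barrier, counted from the reactant at its lowest located minimum, by 4.5 kcal/mol. In the second, in electronic energy in the gas phase, the change from B3LYP-D3(BJ)/def2-SVP to M06-2X/def2-TZVP//B3LYP-D3(BJ)/def2-SVP raises the barrier, counted from the reactant at its lowest located minimum, by 4.9 kcal/mol. In the third, in electronic energy in the gas phase, the change from B3LYP-D3(BJ)/def2-SVP to ωB97X-D/def2-SVP//B3LYP-D3(BJ)/def2-SVP raises the barrier, counted from the reactant at its lowest located minimum, by 3.4 kcal/mol.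

The step ends at the aldehyde. The two sides show a reaction energy in electronic energy between the separate, relaxed molecules of the two sides at ωB97M-V/def2-TZVP//B3LYP-D3(BJ)/def2-SVP in the gas phase that comes to 2.2 kcal/mol. The blind forecast of 3.0 kcal/mol for the reaction energy in electronic energy between the separate, relaxed molecules of the two sides at ωB97M-V/def2-TZVP//B3LYP-D3(BJ)/def2-SVP in the gas phase was 0.8 kcal/mol too high, which counts as a hit. The path has a reaction energy in electronic energy between the minima at the two ends of the path at ωB97M-V/def2-TZVP//B3LYP-D3(BJ)/def2-SVP in the gas phase that comes to 0.9 kcal/mol. The geometries' own level gives a reaction energy in electronic energy between the minima at the two ends of the path at B3LYP-D3(BJ)/def2-SVP in the gas phase that comes to -0.1 kcal/mol.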